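The cyanomethyl member: `C/[C:1](CC#N)=[S+:9]\[O-:4].c1coc([C:3]#[CH:7])n1>>C[C@:1]1(CC#N)[S:9][O:4][CH:7]=[C:3]1c1ncco1`

The ethyl member: `CC/[C:1](C)=[S+:9]/[O-:4].c1coc([C:3]#[CH:7])n1>>CC[C@:1]1(C)[S:9][O:4][CH:7]=[C:3]1c1ncco1`

The pair shown is made of two reactions of a single class: from left to right as drawn, a 1,3-dipolar cycloaddition of a sulfine (a thiocarbonyl oxide) to an alkyne each time.

Both the cyanomethyl member and the ethyl member have the same alkyne on the left-hand side, in which C3 carries an oxazole ring and C7 is the terminal carbon with its hydrogen. Beside this alkyne stands a sulfine, whose C1 carries a methyl group and is double-bonded to S9, with a formal positive charge on S9 and a formal negative charge on O4, the oxygen bonded to S9. The right-hand side of each reaction is one molecule with a five-membered ring, running through C1, C3, C7, O4 and S9 and back to C1, and it has no formal charges. It has two bonds that the left-hand side lacks: C1-C3 and O4-C7. No bond is gone. C1-S9, double on the left-hand side, is single on the right-hand side, and C3-C7, triple on the left-hand side, is double on the right-hand side. The changed group stands on C1, an atom whose bonds change, on both sides: a cyanomethyl group in the cyanomethyl member, an ethyl group in the ethyl member.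

Reaction energies are ranked with their signs, the more negative being the lower, and not ranked at 1.0 kcal/mol or less apart; the level B3LYP-D3(BJ)/def2-SVP and the gas phase are common to the four reaction energies; neither kind of energy has structures of its own: structures and harmonic frequencies are those of B3LYP-D3(BJ)/def2-SVP; both reaction energies are defined alike: the difference between the separate, relaxed molecules of the two sides, with the left-hand side subtracted; in the zero-point-corrected energy each molecule's electronic energy is raised by the zero-point energy of its harmonic vibrations.

The cyanomethyl member's reaction energy in electronic energy amounts to -69.6 kcal/mol, the ethyl member's to -67.9 kcal/mol; the difference comes to 1.7 kcal/mol, and the lower value belongs to the cyanomethyl member.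

The reaction energies in the zero-point-corrected energy are -65.2 kcal/mol (the cyanomethyl member) and -63.5 kcal/mol (the ethyl member), so that the cyanomethyl member lies 1.7 kcal/mol lower.

The difference, the ethyl member's reaction energy less the cyanomethyl member's, is itself a reaction energy: that of a formal exchange, the ethyl member's reaction run forwards and the cyanomethyl member's run backwards.

The step from electronic energy to the zero-point-corrected energy changes the reaction energy of the cyanomethyl member by +4.4 kcal/mol and that of the ethyl member by +4.4 kcal/mol; the difference is +1.7 kcal/mol both times: unchanged to the tenth.

For 566 pairs from 461 reactions of the class, the median shift of a reaction energy is 4.3 kcal/mol in size, the median change of a difference 0.2 kcal/mol; eight in ten differences change by 0.3 kcal/mol or less; a lower member can be named in electronic energy in 435 pairs: in the zero-point-corrected energy the same member is lower in 422, the other in none, and the call is too close in 13; this pair is part of that count.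

On a further pair from this class, carry the difference in electronic energy over unchanged; eight times out of ten the difference in the zero-point-corrected energy lies within 0.3 kcal/mol of that; the ranking is kept in 422 of 435 ranked pairs; the 0.2 kcal/mol of a difference compares with 4.3 kcal/mol for a reaction energy on its own: at least double; the accuracy of the harmonic treatment is not what these counts test.

The rule holds exactly here: the difference is the same to the tenth at both settings; the ranking is the same both times: the cyanomethyl member lies lower in electronic energy and in the zero-point-corrected energy.

How often such an estimate holds was counted on some computed cases of the class; for further cases it may hold less often.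

A basis as small as def2-SVP describes oxidised sulfur poorly. With the geometries unchanged, a better level, ωB97M-V/def2-TZVP, gives electronic reaction energies of -57.6 kcal/mol for the cyanomethyl member and -55.6 kcal/mol for the ethyl member.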